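`CC[C:9]#[N+:8][O-:2].O=C/[CH:1]=[CH:7]/c1ccco1`

How does the barrier of this nitrile oxide addition change when the group on C7 is swapped, and what else changes along with it?

Let us begin with the drawings. In every member, the alkene carbon C1 carries the aldehyde group and its neighbour C7 carries the group that varies. The four partners are `O=C/C=C/c1ccco1`, `O=C/C=C/C(F)(F)F`, `O=C/C=C/Cl` and `CO/C=C/C=O`. The other molecule never changes: it is `CC[C:9]#[N+:8][O-:2]`, with C9 at one end, O2 at the other and N8 between them. Here is the step for the 2-furyl member: `CC[C:9]#[N+:8][O-:2].O=C/[CH:1]=[CH:7]/c1ccco1>>CC[C:9]1=[N:8][O:2][C@H:7](c2ccco2)[C@H:1]1C=O`.

Two bonds form, C9-C1 and O2-C7, and C1-C7 drops to a single bond while N8-C9 drops from a triple to a double bond. C9 ends up joined to C1 and O2 to C7, so a ring of five atoms closes through N8. At the transition state the reacting atoms form a ring of five atoms in every member.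

The variation therefore sits directly on a reacting carbon, the one that receives O2. Now group the members by the atom attached to C7. The trifluoromethyl and 2-furyl groups are attached through carbon, the chloro group through chlorine and the methoxy group through oxygen. The 2-furyl group also brings a ring of its own.

What would one expect from the structures alone? The forecaster reasoned that the dipole would donate into the empty orbital of the enal. It argued that anything keeping the alkene poor should lower the barrier, and that anything pushing density into the alkene or extending its conjugation should raise it. The forecaster expected the trifluoromethyl group to give the lowest barrier as a pure inductive acceptor. Chlorine should withdraw inductively and donate weakly, and that would put the chloro member second. The forecaster judged that the lone pair of the methoxy group would raise the empty orbital and place that member third. The 2-furyl group should extend the conjugation over a whole ring and give the highest barrier of the four.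

Energies need a convention: unless something else is named, an energy here is an electronic energy at ωB97M-V/def2-TZVP on geometries from B3LYP-D3(BJ)/def2-SVP in the gas phase, and a barrier is counted from the separated molecules.

Now for the four barriers. The blind forecast that the barriers would rise in the order the trifluoromethyl member, the chloro member, the methoxy member and the 2-furyl member holds as far as the calculation tells them apart: in rising order of the barrier in electronic energy above the separated molecules at ωB97M-V/def2-TZVP//B3LYP-D3(BJ)/def2-SVP in the gas phase: the trifluoromethyl member, 7.0 kcal/mol; the 2-furyl member, 10.1 kcal/mol, and the chloro member, 10.3 kcal/mol, and the methoxy member, 10.3 kcal/mol, about the same. Across the series the calculation gives a range of 3.3 kcal/mol between the lowest and the highest value of the barrier in electronic energy above the separated molecules at ωB97M-V/def2-TZVP//B3LYP-D3(BJ)/def2-SVP in the gas phase in the series.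

Does the reaction energy vary as well? In rising order of the reaction energy in electronic energy between the separate, relaxed molecules of the two sides at ωB97M-V/def2-TZVP//B3LYP-D3(BJ)/def2-SVP in the gas phase: the trifluoromethyl member, -47.3 kcal/mol, and the chloro member, -46.9 kcal/mol, about the same; the methoxy member, -44.8 kcal/mol; the 2-furyl member, -39.7 kcal/mol.

Next we look inside the transition state, and the terms need defining: by bond order is meant the Wiberg bond order in the IAO basis, by charge the IAO charge, at B3LYP-D3(BJ)/def2-SVP. The transition state is early in all four members.

How far have the forming bonds come? Here the two forming bonds have made 29% of their change in bond order on average at the transition state of the trifluoromethyl member, and the two forming bonds have made 30% of their change in bond order on average at the transition state of the chloro member. Likewise the two forming bonds have made 28% of their change in bond order on average at the transition state of the methoxy member, and the two forming bonds have made 30% of their change in bond order on average at the transition state of the 2-furyl member.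

How evenly do they change? The optimised structures carry a synchronicity of 0.99 at the transition state of the trifluoromethyl member and a synchronicity of 0.94 at the transition state of the chloro member. Beside these stand a synchronicity of 0.89 at the transition state of the methoxy member and a synchronicity of 0.84 at the transition state of the 2-furyl member. O2-C7 and C9-C1 are about equally far along at the transition state of the trifluoromethyl member.

Now take the distance between the oxygen and the carbon bearing the varied group. The computed saddle points have O2-C7 measuring 2.15 Å at the transition state of the trifluoromethyl member and O2-C7 measuring 2.18 Å at the transition state of the chloro member, then O2-C7 measuring 2.26 Å at the transition state of the methoxy member and O2-C7 measuring 2.30 Å at the transition state of the 2-furyl member.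

Finally, look at the charges on the two alkene carbons. For the carbon bearing the aldehyde group, in rising order of the charge on C1 at the transition state: the methoxy member, -0.26 e; the chloro member, -0.23 e, and the 2-furyl member, -0.21 e, and the trifluoromethyl member, -0.21 e, about the same. For the carbon bearing the varied group, in rising order of the charge on C7 at the transition state: the trifluoromethyl member, -0.13 e; the 2-furyl member, -0.09 e, and the chloro member, -0.09 e, about the same; the methoxy member, 0.14 e.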